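The isopropyl member: `CC(C)[N:9]=[N+:5]=[N-:3].C[C:4]1=[CH:2]C1>>CC(C)[N:9]1[N:5]=[N:3][C@@H:2]2C[C@:4]12C`. The 2-chlorophenyl member: `Clc1ccccc1[N:9]=[N+:5]=[N-:3].C[C:4]1=[CH:2]C1>>C[C@:4]12C[C@H:2]1[N:3]=[N:5][N:9]2c1ccccc1Cl`. Read from left to right, both reactions drawn here are of one class: each is a 1,3-dipolar cycloaddition of an azide to an alkene.

The single change between the two structures is the group on N9: an isopropyl group, bonded through its central carbon, in the isopropyl member, and a 2-chlorophenyl group, bonded through a ring carbon, in the 2-chlorophenyl member. The changed group therefore sits directly on a reacting atom, and N9 gains a bond in the reaction. In the 2-chlorophenyl member the chlorine stands on the ring carbon next to the one bonded to N9. Each azide is a chain of three nitrogens, N9, N5 and N3, with a positive formal charge on N5 and a negative one on N3 at the free end. The partner in both members is the same cyclopropene: a three-membered ring with the double bond C4-C2, a methyl group on C4, a hydrogen on C2 and a methylene carbon as the third ring atom. Two bonds form, N9-C4 and N3-C2. In the same step N9-N5 drops to a single bond and C4-C2 drops to a single bond, while N5-N3 is drawn double in the product. No bond is drawn as breaking. Each product is bicyclic: a five-membered ring of N9, N5, N3, C2 and C4, fused along C4-C2 to the three-membered ring.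

Electronic energy and the level B3LYP-D3(BJ)/def2-SVP apply to every barrier here; for either member a barrier is the height above the separated molecules; the energies in both media rest on the geometries optimised in the gas phase; gaps of 1.0 kcal/mol or less are left uncalled. In the gas phase the barrier is 9.5 kcal/mol for the isopropyl member and 7.9 kcal/mol for the 2-chlorophenyl member, a gap of 1.6 kcal/mol with the 2-chlorophenyl member as the lower. The isopropyl member comes to a barrier of 10.1 kcal/mol in a conductor-like polarizable continuum model of toluene, the 2-chlorophenyl member to one of 8.2 kcal/mol, a gap of 1.9 kcal/mol with the 2-chlorophenyl member as the lower. Between the gas phase and the conductor-like model of toluene the two barriers move by +0.6 kcal/mol (the isopropyl member) and +0.3 kcal/mol (the 2-chlorophenyl member); with its sign, as the 2-chlorophenyl member's barrier less the isopropyl member's, the gap reads -1.6 kcal/mol and then -1.9 kcal/mol: a move of 0.3 kcal/mol. With 490 pairs of 505 reactions of this class counted, a barrier's move has a median size of 0.8 kcal/mol, a gap's move one of 0.3 kcal/mol, and eight of ten gaps move by no more than 0.6 kcal/mol; of the 278 pairs whose gap is called in the gas phase, the order in the conductor-like model of toluene is the same in 253, the reverse in none and too close to call in 25; this pair is among those counted. When a further pair of the class is taken up, the gap in the conductor-like model of toluene is estimated as the gap in the gas phase, plus or minus 0.6 kcal/mol in eight cases of ten; a barrier by itself moves by 0.8 kcal/mol in the median, at least twice as far as a gap (0.3 kcal/mol); how true the continuum model is lies outside these numbers. With 0.3 kcal/mol, the move of this pair's gap lies within the allowance of 0.6 kcal/mol; and the order stands: the lower barrier is the 2-chlorophenyl member's in the gas phase and in the conductor-like model of toluene.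

How often such an estimate holds was counted on some computed cases of the class; for further cases it may hold less often.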